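`[NH+]1=[N:4][NH:8][CH2:9][CH-:2]1`

One bond has to break: C9-N8. Nothing new is formed. The drawn structures also show C2-C9 rising to a double bond, and N4-N8 likewise gains double-bond character, while the double bond between N4 and the positively charged nitrogen drops to a single bond. That is all the bookkeeping a sceptic is allowed to take on trust, so let us check it against the structures themselves.

The reactant is `[NH+]1=[N:4][NH:8][CH2:9][CH-:2]1`, a ring of five atoms as drawn: a carbon with a formal negative charge, C2, a methylene carbon, C9, and three nitrogens in a row, of which the one next to C2 carries the formal positive charge. The product is `[H]/[N:8]=[N:4]\N[CH:2]=[CH2:9]`, an open chain. C9 has become the end of a vinyl group, and N8 has become the end of a chain of three nitrogens and keeps its hydrogen. Cutting C9-N8 opens the ring, and the reacting atoms form a ring of five atoms at the transition state.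

What has to be known, then? How does the path run? Where on it does the transition state lie? How long is C9-N8 at points on either side of the top, and what is left of it there? How high is the top?

Before any of this can be weighed, two conventions must be fixed. For what is left of a bond, bond orders are Wiberg bond orders in the IAO basis. For the energies, the level is B3LYP-D3(BJ)/def2-SVP in the gas phase and the energies are given in electronic energy, unless something else is named; a barrier is counted from the minimum at the reactant end of the path.

Now the course of the path: the path runs in one stage. That leaves a single top to locate, and the transition state lies at 45% of the stretch of the path in which the bonds change. In terms of the bonds, judged by how far the bond changes have come, the transition state is central.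

The place to look on the reactant side of the top is the gap between the methylene carbon and its nitrogen neighbour. There the calculation finds that at 23% of the stretch of the path in which the bonds change the electronic energy at B3LYP-D3(BJ)/def2-SVP in the gas phase is 23.9 kcal/mol above the minimum at the reactant end of the path, with C9-N8 at 1.86 Å (bond order 0.82).

How high is the top itself? The path's own answer is a barrier in electronic energy above the minimum at the reactant end of the path at B3LYP-D3(BJ)/def2-SVP in the gas phase that comes to 31.0 kcal/mol. A sceptic asks for a second opinion on the same geometries, and it comes out as a barrier in electronic energy above the minimum at the reactant end of the path at ωB97M-V/def2-TZVP//B3LYP-D3(BJ)/def2-SVP in the gas phase that comes to 31.8 kcal/mol.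

One marker remains for the breaking bond, namely that C9-N8 is half changed at 50% of the stretch of the path in which the bonds change.

What remains is the product side. The same two atoms are the ones to watch, now as the two ends of an opening chain. What separation do they have there, what bond order is left between them, and what is the energy? On that side, at 76% of the stretch of the path in which the bonds change the electronic energy at B3LYP-D3(BJ)/def2-SVP in the gas phase is 18.8 kcal/mol above the minimum at the reactant end of the path, with C9-N8 at 2.34 Å (bond order 0.22).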